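Notes to self on the ring closure of `[CH2:9]=[CH:7]/[CH:2]=[CH:3]\[C:4](=[CH2:8])C` to `CC1=CC=CCC1`.

On seeing the structures, the forecaster thought of a thermal ring closure of a conjugated triene carried by six electrons. The forecaster reasoned that the cis geometry at the middle double bond should let the two methylene ends C9 and C8 come within reach of each other. The methyl group on C4 was expected to matter very little for the closure, since the forecaster judged that it stands away from the two carbons that join. The forecaster therefore expected the barrier to be that of the parent triene without the methyl group. In the forecaster's view the chain would have to coil up and give away conjugation before the ends can bond. The forecaster also assumed that freezing the two rotatable single bonds would add to the free-energy cost, and it reasoned that this cost should be counted from the extended conformer. For the geometry, the forecaster pictured the new bond as only partly made at the saddle point, while the pi system would already be spread round the ring. Setting its guessed distance between where the ends would start and where they would finish, the forecaster concluded that the transition state should be central.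

What the drawings alone say, for my own bookkeeping: `C[C:4](/[CH:3]=[CH:2]\[CH:7]=[CH2:9])=[CH2:8]>>C[C:4]1=[CH:3][CH:2]=[CH:7][CH2:9][CH2:8]1`. C9-C8 forms and closes a six-membered ring. C9-C7, C2-C3 and C4-C8 each drop to a single bond. C7-C2 and C3-C4 each rise to a double bond. The methyl group stays on C4 throughout.

Now the calculation, geometry before energy. On the course of the path, the path has a single stage, and the saddle point carries a single imaginary frequency of 546i cm-1. The optimised saddle point has C9-C8 measuring 2.27 Å at the transition state. The forecast of 2.20 Å for C9-C8 is 0.07 Å shorter than the calculated value and counts as a hit. For reference, the ring ends up with C9-C8 measuring 1.53 Å at the product end of the path.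

A convention before the electronic side: by bond order is meant the Wiberg bond order in the IAO basis, by charge the IAO charge, at B3LYP-D3(BJ)/def2-SVP. The bond between the methylene ends shows a C9-C8 bond order of 0.42 at the transition state, and C9-C8 has made 41% of its change in bond order. The three bonds drawn double in the triene stand at a C9-C7 bond order of 1.49, a C2-C3 bond order of 1.44 and a C4-C8 bond order of 1.45. The two bonds drawn single in the triene stand at a C7-C2 bond order of 1.42 and a C3-C4 bond order of 1.39. Regarding where the saddle point lies along the path, the blind forecast that the transition state would be central holds: this is a central transition state.

Charges on the two ends, each beside its starting value. The calculation has C9 with a charge of -0.27 e at the reactant end of the path and C9 with a charge of -0.27 e at the transition state. Its partner appears as C8 with a charge of -0.30 e at the reactant end of the path and C8 with a charge of -0.28 e at the transition state.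

The medium, checked with the same continuum model for two solvents: going from the gas phase to the SMD (solvation model based on density) continuum model of acetonitrile at B3LYP-D3(BJ)/def2-SVP, in electronic energy, moves the barrier, counted from the reactant at its lowest located minimum, by 0.4 kcal/mol, which counts as about the same. Likewise, going from the gas phase to the SMD (solvation model based on density) continuum model of toluene at B3LYP-D3(BJ)/def2-SVP, in electronic energy, moves the barrier, counted from the reactant at its lowest located minimum, by 0.6 kcal/mol, which counts as about the same.

Energies come next, and their convention needs writing down once: the level is ωB97M-V/def2-TZVP//B3LYP-D3(BJ)/def2-SVP in the gas phase and the energies are given in free energy (harmonic, 1 M), unless something else is named; a barrier is counted from the minimum at the reactant end of the path. The closure comes with a reaction energy of -23.1 kcal/mol in free energy (harmonic, 1 M) between the minima at the two ends of the path at ωB97M-V/def2-TZVP//B3LYP-D3(BJ)/def2-SVP in the gas phase. Two other functionals on the same geometries are worth keeping in the notes. One gives a barrier of 20.3 kcal/mol in free energy (harmonic, 1 M) above the minimum at the reactant end of the path at PBE0-D3(BJ)/def2-SVP//B3LYP-D3(BJ)/def2-SVP in the gas phase. The other gives a barrier of 25.2 kcal/mol in free energy (harmonic, 1 M) above the minimum at the reactant end of the path at M06-2X/def2-TZVP//B3LYP-D3(BJ)/def2-SVP in the gas phase. The reference value for these notes is a barrier of 25.7 kcal/mol in free energy (harmonic, 1 M) above the minimum at the reactant end of the path at ωB97M-V/def2-TZVP//B3LYP-D3(BJ)/def2-SVP in the gas phase. On the height of the climb, the blind forecast of 32.0 kcal/mol for the barrier in free energy (harmonic, 1 M) above the minimum at the reactant end of the path at ωB97M-V/def2-TZVP//B3LYP-D3(BJ)/def2-SVP in the gas phase lies 6.3 kcal/mol over the calculated value.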